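When only one group changes on the carbon next to an aldehyde carbon, which computed quantity goes along with the barrier of the ring closure? To ask that with care, the reaction itself has to be in view, and the 2-furyl member serves for that: `C1CC12[CH:2]=[CH:6][CH:4]=[CH:5]2.c1coc(C[CH:9]=[O:7])c1>>c1coc(C[C@@H:9]2[C@H:2]3C4(CC4)[C@H:5]([CH:4]=[CH:6]3)[O:7]2)c1`.

What is certain from the drawing? The diene `[CH:6]1=[CH:2]C2([CH:5]=[CH:4]1)CC2` is a five-membered ring with double bonds at C2-C6 and C4-C5, and C2 and C5 are both bonded to the carbon that it shares with a three-membered ring. Its partner here is `[O:7]=[CH:9]Cc1ccco1`, which offers the carbonyl pair C9 and O7. Two bonds form, C2-C9 and C5-O7, and at the transition state the reacting atoms make a ring of six atoms. C6-C4 rises to a double bond, while C2-C6, C4-C5 and C9-O7 each drop to a single bond. All seven members share these changes.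

What differs, then? The diene stays the same, and one group varies, on the methylene carbon bonded to C9. Three members carry a five-membered ring through a ring carbon: 2-furyl, 3-furyl (`O=CCc1ccoc1`) and oxazol-2-yl. In the 2-furyl and oxazol-2-yl members that ring carbon is bonded to the ring oxygen; in the 3-furyl member one ring carbon stands between them. Two members attach through oxygen, ethoxy and methoxycarbonyloxy. Fluorine marks the last two: in the fluoro member (`O=CCF`) it sits on the methylene carbon itself, and in the difluoromethyl member two fluorines sit on a separate carbon.

Is the spread of barriers large enough to deserve a question at all? Here the level is ωB97M-V/def2-TZVP//B3LYP-D3(BJ)/def2-SVP in the gas phase, energies are told in electronic energy and a barrier is measured from the separated molecules, save where something else is named. The seven barriers cover a range of 2.8 kcal/mol between the lowest and the highest value of the barrier in electronic energy above the separated molecules at ωB97M-V/def2-TZVP//B3LYP-D3(BJ)/def2-SVP in the gas phase in the series. Now the members themselves, in pairs. Set a ring-bearing group beside an oxygen-linked one: the barrier in electronic energy above the separated molecules at ωB97M-V/def2-TZVP//B3LYP-D3(BJ)/def2-SVP in the gas phase for the 2-furyl member, 19.6 kcal/mol, is lower than that for the ethoxy member, 20.7 kcal/mol. A second pair crosses the groups again: the barrier in electronic energy above the separated molecules at ωB97M-V/def2-TZVP//B3LYP-D3(BJ)/def2-SVP in the gas phase for the 3-furyl member, 21.2 kcal/mol, is higher than that for the fluoro member, 18.4 kcal/mol. The third pair brings in the remaining fluorine-bearing group: the barrier in electronic energy above the separated molecules at ωB97M-V/def2-TZVP//B3LYP-D3(BJ)/def2-SVP in the gas phase for the difluoromethyl member, 19.8 kcal/mol, and that for the methoxycarbonyloxy member, 19.0 kcal/mol, are about the same. That leaves the oxazol-2-yl member, with a barrier for the oxazol-2-yl member of 18.7 kcal/mol in electronic energy above the separated molecules at ωB97M-V/def2-TZVP//B3LYP-D3(BJ)/def2-SVP in the gas phase.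

A barrier alone says nothing about the structure at its top, so that structure comes next. Charges are IAO charges and bond orders are Wiberg bond orders in the IAO basis, at B3LYP-D3(BJ)/def2-SVP. Where on the path does it lie? The transition state is central in all seven members. How far have the new bonds come in the 2-furyl member? On average the two forming bonds stand at 47% of their change in bond order at the transition state of the 2-furyl member, and C2-C9 is further along than C5-O7 at the transition state of the 2-furyl member. Does a fluorine on the methylene carbon alter that picture? On average the two forming bonds stand at 46% of their change in bond order at the transition state of the fluoro member, and C2-C9 is further along than C5-O7 at the transition state of the fluoro member. How evenly do the two bonds change across the drawn groups? The optimised structures yield a synchronicity of 0.80 at the transition state of the 3-furyl member, a synchronicity of 0.79 at the transition state of the fluoro member and a synchronicity of 0.77 at the transition state of the oxazol-2-yl member. One distance deserves a check as well, and the calculation finds C5-O7 at 2.07 Å at the transition state of the 3-furyl member and C5-O7 at 2.10 Å at the transition state of the difluoromethyl member. And what charge does the carbonyl carbon bear? The computed values include 0.14 e on C9 at the transition state of the fluoro member and 0.16 e on C9 at the transition state of the 2-furyl member.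

One quantity remains to be tested, the energy of the whole reaction, which ends in a product such as `C1=C[C@H]2[C@@H](Cc3ccco3)O[C@@H]1C21CC1`. The three ring-bearing members come out with a reaction energy for the 2-furyl member of -10.2 kcal/mol in electronic energy between the separate, relaxed molecules of the two sides at ωB97M-V/def2-TZVP//B3LYP-D3(BJ)/def2-SVP in the gas phase, a reaction energy for the 3-furyl member of -8.9 kcal/mol in electronic energy between the separate, relaxed molecules of the two sides at ωB97M-V/def2-TZVP//B3LYP-D3(BJ)/def2-SVP in the gas phase and a reaction energy for the oxazol-2-yl member of -10.6 kcal/mol in electronic energy between the separate, relaxed molecules of the two sides at ωB97M-V/def2-TZVP//B3LYP-D3(BJ)/def2-SVP in the gas phase. For the two oxygen-linked members there stand a reaction energy for the ethoxy member of -9.8 kcal/mol in electronic energy between the separate, relaxed molecules of the two sides at ωB97M-V/def2-TZVP//B3LYP-D3(BJ)/def2-SVP in the gas phase and a reaction energy for the methoxycarbonyloxy member of -10.9 kcal/mol in electronic energy between the separate, relaxed molecules of the two sides at ωB97M-V/def2-TZVP//B3LYP-D3(BJ)/def2-SVP in the gas phase. The fluorine-bearing pair brings a reaction energy for the fluoro member of -10.9 kcal/mol in electronic energy between the separate, relaxed molecules of the two sides at ωB97M-V/def2-TZVP//B3LYP-D3(BJ)/def2-SVP in the gas phase and a reaction energy for the difluoromethyl member of -10.6 kcal/mol in electronic energy between the separate, relaxed molecules of the two sides at ωB97M-V/def2-TZVP//B3LYP-D3(BJ)/def2-SVP in the gas phase. Does the reaction energy go along with the barrier here?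

Among the seven members, in every pair that differs in both, the lower barrier in electronic energy above the separated molecules at ωB97M-V/def2-TZVP//B3LYP-D3(BJ)/def2-SVP in the gas phase goes with the lower reaction energy between the separate, relaxed molecules of the two sides; in five further pairs the barrier differs though the reaction energy does not.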